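`CS[c:4]1o[cH:7][cH:6][cH:9]1.C[C:2](C=O)=[CH2:5]`

Six atoms make up the ring in which the bonds change: C4, C9, C6 and C7 of a furan, and C5 and C2 of the alkene `C=C(C)C=O`. What has to be known before any energy is mentioned? Exactly which bonds are at stake, and the labelled reaction of the methylthio member answers that: `CS[c:4]1o[cH:7][cH:6][cH:9]1.C[C:2](C=O)=[CH2:5]>>CS[C@:4]12O[C@H:7]([CH:6]=[CH:9]1)[C@:2](C)(C=O)[CH2:5]2`. The labels carry over to all four members. Two bonds form, C4-C5 and C7-C2, and they close the new ring. C9-C6 rises to a double bond. C4-C9 drops to a single bond, as do C6-C7 and C5-C2. The ring oxygen stays bonded to both C4 and C7, and in the product it bridges them.

What differs from member to member? One group only, and it stands directly on a reacting atom: C4, the carbon that takes up C5. The alkene is the same throughout, with C5 as its methylene end and C2 bearing the methyl and the formyl group. C7 carries a hydrogen in every member. The group on C4 is methylthio in `CS[c:4]1[cH:9][cH:6][cH:7]o1`, methoxy in `CO[c:4]1[cH:9][cH:6][cH:7]o1`, bromo in `Br[c:4]1[cH:9][cH:6][cH:7]o1` and ethyl in `CC[c:4]1[cH:9][cH:6][cH:7]o1`. As drawn, the members sort by the atom bound to C4. The methylthio and methoxy members have sulfur and oxygen there, each carrying a methyl group. The bromo member has a lone bromine, and the ethyl member has carbon.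

A sceptic puts three questions to this series and keeps them apart. Does a change on C4 shift the barrier at all, and by how much? Does the reaction energy vary across the same members? And does the group on C4 alter the balance between the bond formed at the substituted carbon and the bond formed at C7?

An energy needs its convention stated before it can be weighed: what follows is electronic energy at ωB97M-V/def2-TZVP on geometries from B3LYP-D3(BJ)/def2-SVP in the gas phase wherever nothing else is named, with each barrier counted from the separated molecules. The four barriers line up, in rising order of the barrier in electronic energy above the separated molecules at ωB97M-V/def2-TZVP//B3LYP-D3(BJ)/def2-SVP in the gas phase: the ethyl member, 20.4 kcal/mol, and the bromo member, 20.8 kcal/mol, and the methoxy member, 20.8 kcal/mol, about the same; the methylthio member, 22.0 kcal/mol. How much room does that leave for any argument about the group? The barriers spread over a range of 1.6 kcal/mol between the lowest and the highest value of the barrier in electronic energy above the separated molecules at ωB97M-V/def2-TZVP//B3LYP-D3(BJ)/def2-SVP in the gas phase in the series. That span stays in view for everything that comes next.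

Now one other quantity, the reaction energy. What does each member release on going from its two separate molecules to a bridged product such as `CO[C@@]12C=C[C@@H](O1)[C@](C)(C=O)C2`? The members arrange themselves, in rising order of the reaction energy in electronic energy between the separate, relaxed molecules of the two sides at ωB97M-V/def2-TZVP//B3LYP-D3(BJ)/def2-SVP in the gas phase: the methoxy member, -13.6 kcal/mol, and the bromo member, -13.1 kcal/mol, about the same; the methylthio member, -10.9 kcal/mol, and the ethyl member, -10.4 kcal/mol, about the same.

Energies alone leave the saddle point undescribed. How far has each new bond come there? Answering that takes a measure of bonding: bond orders are Wiberg bond orders in the IAO basis, at B3LYP-D3(BJ)/def2-SVP. Where on the path does the saddle point stand? In the calculation, the transition state is central in all four members.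

That leaves the balance between the two new bonds. Which of them has come further, with sulfur on the ring? At the transition state of the methylthio member, C4-C5 is further along than C7-C2. In figures, C4-C5 stands at 58% of its change in bond order at the transition state of the methylthio member, and C7-C2 stands at 27% of its change in bond order. Does another atom at C4 alter that? With oxygen there, C4-C5 stands at 54% of its change in bond order at the transition state of the methoxy member, and C7-C2 stands at 30% of its change in bond order. The bromine of the next structure brings a third pair: C4-C5 stands at 56% of its change in bond order at the transition state of the bromo member, and C7-C2 stands at 25% of its change in bond order. Carbon on the ring gives the last pair: C4-C5 stands at 60% of its change in bond order at the transition state of the ethyl member, and C7-C2 stands at 24% of its change in bond order.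

Can each pair be pressed into one figure for how evenly the bonds change? The calculation assigns the sulfur and oxygen members a synchronicity of 0.64 at the transition state of the methylthio member and a synchronicity of 0.71 at the transition state of the methoxy member. The remaining two carry a synchronicity of 0.62 at the transition state of the bromo member and a synchronicity of 0.58 at the transition state of the ethyl member.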